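`Fc1ccccc1[C@@H:6]1[CH:7]=[CH:4][CH:8]=[CH:9]1`

Two bonds to hydrogen carry this step: H6-C6 breaks and H6-C9 forms. H6 leaves the ring carbon that bears the fluorophenyl group and arrives at the neighbouring ring carbon.

What does the reactant look like? It is `Fc1ccccc1[C@@H:6]1[CH:7]=[CH:4][CH:8]=[CH:9]1`, a five-membered carbocycle in which C6 holds both H6 and the aryl group, with double bonds drawn at C7-C4 and C8-C9.

What has to happen to the rest of the ring once the hydrogen has moved? In the product `Fc1ccccc1[C:6]1=[CH:7][CH:4]=[CH:8][CH2:9]1` the two double bonds stand in new places. C6-C7 rises to a double bond and C7-C4 drops to a single bond. C4-C8 rises to a double bond and C8-C9 drops to a single bond. C9 now carries two hydrogens, and C6 keeps only its aryl group and its ring neighbours.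

Where do the geometries come from? The saddle point and the minima on both sides were optimised at B3LYP-D3(BJ)/def2-SVP in the gas phase, and every other level named below is a single point on those structures.

How are the energies counted? Throughout, energies are given in electronic energy at B3LYP-D3(BJ)/def2-SVP in the gas phase, unless something else is named, and a barrier is counted from the reactant at its lowest located minimum.

How far does the barrier of this hydrogen shift differ from level to level? The shifts come before the barriers themselves, starting with the level that keeps the same functional name and changes the basis set: going from B3LYP-D3(BJ)/def2-SVP to B3LYP-D3(BJ)/6-31G(d)//B3LYP-D3(BJ)/def2-SVP, in electronic energy in the gas phase, raises the barrier, counted from the reactant at its lowest located minimum, by 2.5 kcal/mol.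

What do the two levels of the next functional name do? With the first of them, going from B3LYP-D3(BJ)/def2-SVP to M06-2X/6-31G(d)//B3LYP-D3(BJ)/def2-SVP, in electronic energy in the gas phase, moves the barrier, counted from the reactant at its lowest located minimum, by 0.8 kcal/mol, which counts as about the same. With the second, going from B3LYP-D3(BJ)/def2-SVP to M06-2X/6-311+G(d,p)//B3LYP-D3(BJ)/def2-SVP, in electronic energy in the gas phase, moves the barrier, counted from the reactant at its lowest located minimum, by 0.3 kcal/mol, which counts as about the same.

And the two remaining levels? On the same structures, going from B3LYP-D3(BJ)/def2-SVP to ωB97X-D/def2-SVP//B3LYP-D3(BJ)/def2-SVP, in electronic energy in the gas phase, moves the barrier, counted from the reactant at its lowest located minimum, by 0.2 kcal/mol, which counts as about the same. Finally, going from B3LYP-D3(BJ)/def2-SVP to ωB97M-V/def2-TZVP//B3LYP-D3(BJ)/def2-SVP, in electronic energy in the gas phase, raises the barrier, counted from the reactant at its lowest located minimum, by 1.2 kcal/mol.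

How high, then, is the barrier at each level? At the geometry's own level the migration of H6 has a 22.4 kcal/mol barrier in electronic energy above the reactant at its lowest located minimum at B3LYP-D3(BJ)/def2-SVP in the gas phase. The single point with the other basis set yields a 24.9 kcal/mol barrier in electronic energy above the reactant at its lowest located minimum at B3LYP-D3(BJ)/6-31G(d)//B3LYP-D3(BJ)/def2-SVP in the gas phase. Next come a 23.2 kcal/mol barrier in electronic energy above the reactant at its lowest located minimum at M06-2X/6-31G(d)//B3LYP-D3(BJ)/def2-SVP in the gas phase and a 22.7 kcal/mol barrier in electronic energy above the reactant at its lowest located minimum at M06-2X/6-311+G(d,p)//B3LYP-D3(BJ)/def2-SVP in the gas phase. The last pair of single points comes out as a 22.6 kcal/mol barrier in electronic energy above the reactant at its lowest located minimum at ωB97X-D/def2-SVP//B3LYP-D3(BJ)/def2-SVP in the gas phase and a 23.6 kcal/mol barrier in electronic energy above the reactant at its lowest located minimum at ωB97M-V/def2-TZVP//B3LYP-D3(BJ)/def2-SVP in the gas phase.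

What of the energy of the product side against the reactant side? The optimisation level has a reaction energy of -7.4 kcal/mol in electronic energy between the separate, relaxed molecules of the two sides at B3LYP-D3(BJ)/def2-SVP in the gas phase. Its companion level shows a reaction energy of -7.6 kcal/mol in electronic energy between the separate, relaxed molecules of the two sides at B3LYP-D3(BJ)/6-31G(d)//B3LYP-D3(BJ)/def2-SVP in the gas phase. The following two single points give a reaction energy of -6.4 kcal/mol in electronic energy between the separate, relaxed molecules of the two sides at M06-2X/6-31G(d)//B3LYP-D3(BJ)/def2-SVP in the gas phase and a reaction energy of -5.1 kcal/mol in electronic energy between the separate, relaxed molecules of the two sides at M06-2X/6-311+G(d,p)//B3LYP-D3(BJ)/def2-SVP in the gas phase. The series closes with a reaction energy of -5.8 kcal/mol in electronic energy between the separate, relaxed molecules of the two sides at ωB97X-D/def2-SVP//B3LYP-D3(BJ)/def2-SVP in the gas phase and a reaction energy of -4.7 kcal/mol in electronic energy between the separate, relaxed molecules of the two sides at ωB97M-V/def2-TZVP//B3LYP-D3(BJ)/def2-SVP in the gas phase.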